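Look at the two partners as they are drawn, and start with `C/[N+:7]([CH2-:5])=[CH:1]/[C:9](C)=O`. N7 carries a methyl group and the positive formal charge. It is joined to C5, a methylene end with the negative formal charge, and it is doubly bonded to C1. Next to C1 sits C9, the carbonyl carbon of an acetyl group. Now take `C/[CH:4]=[CH:2]\CC#N`. Here C2 and C4 are joined by the double bond; C4 carries a methyl group, and C2 carries a methylene group that leads on to the cyano group. Set side by side, the whole step reads `C/[N+:7]([CH2-:5])=[CH:1]/[C:9](C)=O.C/[CH:4]=[CH:2]\CC#N>>C[N:7]1[CH2:5][C@@H:4](C)[C@@H:2](CC#N)[C@H:1]1[C:9](C)=O`. The step drawn here, read from left to right, is a 1,3-dipolar cycloaddition of an azomethine ylide to an alkene. Compare the two sides and you can count: two bonds form, C1-C2 and C5-C4, and C2-C4 and C1-N7 each drop to a single bond. The product `C[C:9](=O)[C@@H:1]1[C@H:2](CC#N)[C@H:4](C)[CH2:5][N:7]1C` holds a five-membered ring. Its ring atoms are N7, C5, C4, C2 and C1, and each substituent stays where it stood: the methyl group on N7, the acetyl group on C1, the methyl group on C4, the cyanomethyl group on C2.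

That much you can read from the drawing. To walk the path from the reactant end, you need the terms: the setting, unless another is named: electronic energy, B3LYP-D3(BJ)/def2-SVP, the gas phase, with a barrier measured from the complex of the two partners. The bond orders are of Wiberg's kind, in the IAO basis. Keep your eye on C5-C4 and C1-C2: once 24% of the stretch of the path in which the bonds change lies behind, the electronic energy at B3LYP-D3(BJ)/def2-SVP in the gas phase has come to 6.7 kcal/mol above the complex of the two partners; C1-C2 measures 2.79 Å (bond order 0.12), C5-C4 measures 2.33 Å (0.21).

Where does the transition state lie? The transition state is reached at 38% of the stretch of the path in which the bonds change. In the calculation the climb to that point comes out as a barrier of 8.5 kcal/mol at B3LYP-D3(BJ)/def2-SVP in the gas phase, in electronic energy, above the complex of the two partners, with a barrier of 11.7 kcal/mol at ωB97M-V/def2-TZVP//B3LYP-D3(BJ)/def2-SVP in the gas phase, in electronic energy, above the complex of the two partners right beside it. Its shape is exo, taken with the methyl group on the alkene as the reference, and s-cis for the carbonyl group on C1.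

How far have the forming bonds come there? Early or late is judged here by the bond orders: on average the two forming bonds have come 33% of their way at the transition state (early under 40%, late over 60%), which makes it early; the place on the way, in per cent of the stretch, is a second measure. And which of the two has come further? C5-C4 is further along than C1-C2 at the transition state.

Do the two bonds change together or one after the other? Along the path C5-C4 changes before C1-C2. You can place each of them on the stretch: C5-C4 reaches half of its change at 41% of the stretch of the path in which the bonds change, and C1-C2 reaches half of its change at 63% of that stretch. The path runs in one stage.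

Now return to C5-C4 and C1-C2 at a point beyond the transition state: once 50% of the stretch of the path in which the bonds change lies behind, the electronic energy at B3LYP-D3(BJ)/def2-SVP in the gas phase has come to 5.6 kcal/mol above the complex of the two partners; C1-C2 measures 2.55 Å (bond order 0.35), C5-C4 measures 1.87 Å (0.67).

The point at 50% of that stretch is not the path's end: its energy stands 44.4 kcal/mol above the minimum at the product end of the path. The calculation gives a reaction energy of -38.8 kcal/mol at B3LYP-D3(BJ)/def2-SVP in the gas phase, in electronic energy, between the minima at the two ends of the path.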